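`FC(F)(F)[N+:7](=[O:8])[O-:5].CO[CH:3]=[CH2:1]`

Five atoms make up the ring in which the bonds change at the saddle point: C1 and C3 from the vinyl end of `[CH2:1]=[CH:3]OC`, and O8, N7 and O5 from the nitro group of `[O:8]=[N+:7]([O-:5])C(F)(F)F`. Drawing the two sides next to each other, as I would before ordering reagents, I can read off the bookkeeping. C1 is the methylene end and C3 carries the methoxy group. O8-C1 and O5-C3 are the two new bonds. C1-C3 drops to a single bond, and O8-N7 drops to a single bond as well. The product `CO[C@H:3]1[CH2:1][O:8][N:7](C(F)(F)F)[O:5]1` keeps the trifluoromethyl group on N7, inside a ring of five atoms. The calculation finds an exo transition state.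

The saddle point and the minima on both sides were optimised at B3LYP-D3(BJ)/def2-SVP in gas phase. Every other level here is a single point on those geometries. That leaves plain questions for anyone planning this reaction. How high is the barrier? What is the energy of the whole step? And how far does each number differ from one level to the next?

What follows is electronic energy at B3LYP-D3(BJ)/def2-SVP in the gas phase wherever nothing else is named, with each barrier counted from the separated molecules. Getting to the saddle point costs a 14.4 kcal/mol barrier in electronic energy above the separated molecules at B3LYP-D3(BJ)/def2-SVP in the gas phase. For the step as a whole, from the two starting molecules to the ring, the entry is a -18.5 kcal/mol reaction energy in electronic energy between the separate, relaxed molecules of the two sides at B3LYP-D3(BJ)/def2-SVP in the gas phase.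

Now the first of the two other levels. What does the same saddle point cost there? The answer is a 17.3 kcal/mol barrier in electronic energy above the separated molecules at B3LYP/6-31G(d)//B3LYP-D3(BJ)/def2-SVP in the gas phase. The whole step comes to a -18.0 kcal/mol reaction energy in electronic energy between the separate, relaxed molecules of the two sides at B3LYP/6-31G(d)//B3LYP-D3(BJ)/def2-SVP in the gas phase. In electronic energy in the gas phase, the change from B3LYP-D3(BJ)/def2-SVP to B3LYP/6-31G(d)//B3LYP-D3(BJ)/def2-SVP raises the barrier, counted from the separated molecules, by 2.8 kcal/mol.

Now the second of the two other levels. Here the saddle point costs a 20.0 kcal/mol barrier in electronic energy above the separated molecules at ωB97X-D/def2-SVP//B3LYP-D3(BJ)/def2-SVP in the gas phase. The whole step comes to a -22.6 kcal/mol reaction energy in electronic energy between the separate, relaxed molecules of the two sides at ωB97X-D/def2-SVP//B3LYP-D3(BJ)/def2-SVP in the gas phase. In electronic energy in the gas phase, the change from B3LYP-D3(BJ)/def2-SVP to ωB97X-D/def2-SVP//B3LYP-D3(BJ)/def2-SVP raises the barrier, counted from the separated molecules, by 5.5 kcal/mol.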